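Which bonds have to be made and broken in `C[CH:5]=[C:9]=O.COC[CH:7]=[O:2]>>COC[C@H:7]1[C@@H:5](C)[C:9](=O)[O:2]1`, and how high is the barrier of this step?

The step drawn here, read from left to right, is a [2+2] cycloaddition of a ketene with a carbonyl compound to a beta-lactone.

Two bonds have to be made: C5-C7 joins a carbon of one molecule to a carbon of the other, and C9-O2 joins a carbon of one molecule to the oxygen of the other. As drawn, no bond breaks. Two double bonds give up one bond each instead: C5-C9 drops to a single bond, and C7-O2 drops to a single bond.

Take the ketene, `C[CH:5]=[C:9]=O`. Its central carbon, C9, is double-bonded on one side to C5 and on the other to an oxygen that carries no label. C9 carries no hydrogen. C5 carries a methyl group and one hydrogen, and that methyl group has no bond on the list of changes.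

The other molecule is an aldehyde, `COC[CH:7]=[O:2]`. Its carbonyl carbon, C7, is double-bonded to O2 and carries one hydrogen and a methoxymethyl group, which is a methylene linked through an ether oxygen to a methyl group. No bond of that side chain is on the list of changes either. The ketene brings the pair C5 and C9 to the reaction, and the aldehyde brings the pair C7 and O2.

The product, `COC[C@@H:7]1[O:2][C:9](=O)[C@@H:5]1C`, has one new ring of four atoms: C5, C7, O2 and C9. In it C9 bears the unlabelled carbonyl oxygen, C5 bears the methyl group and a hydrogen, and C7 bears the methoxymethyl group and a hydrogen. Both C5 and C7 are drawn as stereocentres.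

Electronic energies in the gas phase, barriers from the separated molecules; both levels on geometries from B3LYP-D3(BJ)/def2-SVP.

At B3LYP/def2-SVP this step's barrier is 25.1 kcal/mol, at B3LYP-D3(BJ)/def2-SVP 19.1 kcal/mol: a move by -6.0 kcal/mol.

The 357 steps of its class computed alike show -5.8 kcal/mol in the median for that change, eight of ten between -7.6 kcal/mol and -4.4 kcal/mol: this step lies inside that span.

What to allow for on a next step of this class computed alike: 1.8 kcal/mol around the barrier at B3LYP/def2-SVP with the class's median added, as in eight of ten or more of these steps.

This step's own sum, 19.3 kcal/mol, misses its barrier at B3LYP-D3(BJ)/def2-SVP by 0.2 kcal/mol: within the allowance.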